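`N#CC[N:7]=[N+:5]=[N-:1].O=C[CH:4]=[CH2:3]`

Start with the ring in which the bonds change: at the saddle point the reacting atoms N7, N5, N1, C4 and C3 form a ring of five atoms, with the aldehyde carbonyl group s-cis to the reacting C3-C4 double bond. Where do they come from? Three of them, N7, N5 and N1, are the nitrogen chain of `N#CC[N:7]=[N+:5]=[N-:1]`, whose N7 carries the methylene group with the cyano group. The other two, C3 and C4, are the alkene carbons of `O=C[CH:4]=[CH2:3]`, where C4 bears the aldehyde group and C3 is the methylene end. Now read off the product, `N#CC[N:7]1[N:5]=[N:1][C@@H:4](C=O)[CH2:3]1`. N7-C3 forms and N1-C4 forms, and you have two new bonds. C3-C4 drops to a single bond, and so does N7-N5.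

How was the geometry found? The saddle point and the minima on both sides of it were optimised at B3LYP-D3(BJ)/def2-SVP in the gas phase; every other level you will hear about is a single point on those structures. Keep one convention in mind: unless something else is named, an energy here is an electronic energy at B3LYP-D3(BJ)/def2-SVP in the gas phase, and a barrier is counted from the separated molecules.

Here is what stays open for you. What does the dispersion term do to the barrier? What does each of the other levels do to it? And how high is the barrier itself at each level?

Take the dispersion term to begin with: at B3LYP-D3(BJ)/def2-SVP, in electronic energy, the D3(BJ) dispersion term lowers the barrier, counted from the separated molecules, by 6.0 kcal/mol. Now leave the geometry's own level and go through the others by name. For the next one, set against B3LYP-D3(BJ)/def2-SVP, M06-2X/6-31G(d)//B3LYP-D3(BJ)/def2-SVP raises the barrier, counted from the separated molecules, by 2.7 kcal/mol, both in electronic energy in the gas phase. Then come the two levels that share a name up to the basis set. With the basis set of the geometry, set against B3LYP-D3(BJ)/def2-SVP, PBE0-D3(BJ)/def2-SVP//B3LYP-D3(BJ)/def2-SVP moves the barrier, counted from the separated molecules, by 0.7 kcal/mol, which counts as about the same, both in electronic energy in the gas phase. With the other basis set, set against B3LYP-D3(BJ)/def2-SVP, PBE0-D3(BJ)/def2-TZVP//B3LYP-D3(BJ)/def2-SVP raises the barrier, counted from the separated molecules, by 3.1 kcal/mol, both in electronic energy in the gas phase.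

And where does the reaction end in energy? For the product ring against the two starting molecules the calculation finds a -27.7 kcal/mol reaction energy in electronic energy between the separate, relaxed molecules of the two sides at B3LYP-D3(BJ)/def2-SVP in the gas phase.

You have the shifts; now you can hear the barriers themselves, level after level: the barrier in electronic energy above the separated molecules in the gas phase, always with the saddle point and the minima on both sides as optimised at B3LYP-D3(BJ)/def2-SVP, comes to 10.0 kcal/mol at B3LYP-D3(BJ)/def2-SVP, 16.0 kcal/mol at B3LYP/def2-SVP, 12.7 kcal/mol at M06-2X/6-31G(d), 9.3 kcal/mol at PBE0-D3(BJ)/def2-SVP and 13.1 kcal/mol at PBE0-D3(BJ)/def2-TZVP.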